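Student: Which bonds have to be made and broken in `CC(=O)[N-:6][N+:8](C)=[CH2:5].CC(=O)O[CH:4]=[CH2:3]>>CC(=O)O[C@@H:4]1[CH2:5][N:8](C)[N:6](C(C)=O)[CH2:3]1`, and what do I take from this step when two calculations are set side by side?

Tutor: Two bonds form, C5-C4 and N6-C3, while C5-N8 drops to a single bond and C4-C3 drops to a single bond. The step drawn here, read from left to right, is a 1,3-dipolar cycloaddition of an azomethine imine to an alkene. The dipole, `[CH2:5]=[N+:8](C)[N-:6]C(C)=O`, is a three-atom chain with a formal positive charge on N8 in the middle and a formal negative charge on N6 at one end. N8 bears a methyl group and is doubly bonded to C5, a methylene end, and N6 bears an acetyl group. The alkene, `[CH2:3]=[CH:4]OC(C)=O`, has its double bond between C3, a methylene end, and C4, which bears one hydrogen and an acetoxy group. On the product side stands one molecule, `CC(=O)O[C@@H:4]1[CH2:5][N:8](C)[N:6](C(C)=O)[CH2:3]1`, with a ring of five atoms and formal charges on neither nitrogen. The ring runs from C4 through C5, N8, N6 and C3 and back to C4. Every atom stays in the one product, and no bond is cut outright. C4 is a stereocentre in the drawing, with one configuration shown.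

Only the level of the energy changes: the geometries are those of B3LYP-D3(BJ)/def2-SVP; the comparison is of electronic energies in the gas phase; by reaction energy is meant the difference between the separate, relaxed molecules of the two sides. This step's reaction energy reads -47.8 kcal/mol at M06-2X/def2-TZVP and -50.6 kcal/mol at ωB97M-V/def2-TZVP: the reaction energy shifts by -2.8 kcal/mol. In this class, with 238 steps counted, the shift has its median at -2.9 kcal/mol; -3.4 kcal/mol to -2.3 kcal/mol holds eight of ten; among those counted, this step lies inside that span. For a further step in this class, the class's rule gives its reaction energy at ωB97M-V/def2-TZVP as the one at M06-2X/def2-TZVP less 2.9 kcal/mol, allowing 0.6 kcal/mol, as far as that span reaches from the median; the margin tells how well the one level can stand in for the other in this class, not how accurate either is. For this step the rule yields -47.8 kcal/mol less 2.9 kcal/mol, that is -50.7 kcal/mol, where ωB97M-V/def2-TZVP gives -50.6 kcal/mol; the difference, 0.1 kcal/mol, is inside the margin.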